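`[CH3:5][OH:6].FC(F)[C:4](C1OCCO1)=[O:8]>>[CH2:5]=[O:6].FC(F)[C@H:4](C1OCCO1)[OH:8]`

`[CH3:5][OH:6].FC(F)[C:4](c1ccccn1)=[O:8]>>[CH2:5]=[O:6].FC(F)[C@@H:4](c1ccccn1)[OH:8]`

The two reactions drawn here belong to one class: read from left to right, each is an uncatalysed transfer of two hydrogens from an alcohol to a carbonyl group.

The single change between the two structures is the group on C4, the carbonyl carbon of the ketone. In the 1,3-dioxolan-2-yl member, that group is a saturated five-membered ring of three carbons and two oxygens, attached through the carbon that stands between the two oxygens. In the 2-pyridyl member, it is a six-membered ring of five carbons and one nitrogen, attached through the carbon next to the nitrogen. Each ketone has a difluoromethyl group as the second substituent on C4, which is double-bonded to O8. The other reactant in both members is methanol, in which C5 bears H5 and O6 bears H6. Two bonds form, H5-C4 and H6-O8, and two break, H5-C5 and O6-H6. C4-O8 drops to a single bond, and C5-O6 rises to a double bond. The varied group sits directly on C4, an atom that gains a bond, and no bond within that group forms or breaks. The products are formaldehyde, from C5 and O6, and a secondary alcohol whose hydroxyl oxygen is O8.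

The two barriers have the same kind of zero: the separated molecules; the energies in both media rest on the geometries optimised in the gas phase; a gap is called only where it is larger than 1.0 kcal/mol; all barriers here are electronic energies from one level, B3LYP-D3(BJ)/def2-SVP. In the gas phase, the 1,3-dioxolan-2-yl member has a barrier of 13.3 kcal/mol and the 2-pyridyl member one of 21.1 kcal/mol: the 1,3-dioxolan-2-yl member has the lower barrier, by 7.8 kcal/mol. The 1,3-dioxolan-2-yl member's barrier stands at 15.4 kcal/mol and the 2-pyridyl member's at 22.6 kcal/mol in a conductor-like polarizable continuum model of toluene: the 1,3-dioxolan-2-yl member has the lower barrier, by 7.2 kcal/mol. The change from the gas phase to the conductor-like model of toluene moves the 1,3-dioxolan-2-yl member's barrier by +2.1 kcal/mol and the 2-pyridyl member's by +1.5 kcal/mol; the gap between the two, counted as the 2-pyridyl member's barrier less the 1,3-dioxolan-2-yl member's, changes from +7.8 kcal/mol to +7.2 kcal/mol, by 0.6 kcal/mol. Taking the counted pairs of the class together, 250 pairs of 226 reactions, the median size of a barrier's move is 1.4 kcal/mol, that of a gap's move 0.2 kcal/mol; 0.5 kcal/mol or less is the move of eight gaps in ten; where the gap is called in the gas phase, in 136 pairs, the order holds in the conductor-like model of toluene in 121, turns in none and is too close to call in 15; this pair is one of those counted. As for a further pair of this class, take the gap in the gas phase as the estimate of the gap in the conductor-like model of toluene, usually to within 0.5 kcal/mol; a single barrier is another matter: its median move, 1.4 kcal/mol, is at least twice the gap's, 0.2 kcal/mol; these numbers are on the change of medium alone, not on how true the continuum model is. The gap of this pair moves by 0.6 kcal/mol, which lies beyond the 0.5 kcal/mol that covers eight cases of ten; the pair's order holds: the 1,3-dioxolan-2-yl member has the lower barrier in the gas phase and in the conductor-like model of toluene.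

How often such an estimate holds was counted on some computed cases of the class; for further cases it may hold less often.

B3LYP-D3(BJ)/def2-SVP puts the gas-phase barriers too low: on the same geometries ωB97M-V/def2-TZVP gives 23.3 kcal/mol for the 1,3-dioxolan-2-yl member and 30.2 kcal/mol for the 2-pyridyl member.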